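On the left of `c1ccc([N+:3](=[CH2:9])[O-:6])cc1.O=C1OC[CH:7]=[CH:4]1>>O=C1OC[C@H:7]2[CH2:9][N:3](c3ccccc3)[O:6][C@@H:4]12`, a phenyl ring sits on N3, which also carries O6 and the methylene end C9; N3 bears the formal positive charge and O6 the formal negative charge. As drawn, from left to right, this step is a 1,3-dipolar cycloaddition of a nitrone to an alkene.

The nitrone is `[CH2:9]=[N+:3]([O-:6])c1ccccc1`, and C9 in it has two hydrogens and a double bond to N3. Its partner, `O=C1[CH:4]=[CH:7]CO1`, is a five-membered unsaturated lactone. The ring of that lactone consists of the carbonyl carbon, the ring oxygen, a ring methylene carbon, C7 and C4. Each of the two alkene carbons carries one hydrogen. C4 stands next to the carbonyl carbon, and C7 stands next to the ring methylene carbon, which is bonded to the ring oxygen.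

Two bonds form on the way to the product, `O=C1OC[C@H:7]2[CH2:9][N:3](c3ccccc3)[O:6][C@@H:4]12`: C9-C7 is one new bond, and O6-C4 is the other. C9-N3 drops to a single bond, and C7-C4 drops to a single bond. No pair of atoms bonded on the left is parted on the right. The new five-membered ring runs C7, C9, N3, O6, C4, and it shares C7-C4 with the lactone ring, giving a fused bicycle. In this product, C9 is a methylene group between N3 and C7, O6 links N3 to C4, and neither N3 nor O6 has a formal charge. C7 and C4 each keep one hydrogen and are drawn as stereocentres with a defined configuration.

Reaction energies are differences between the separate, relaxed molecules of the two sides; the energies are electronic, in the gas phase; the geometries come from B3LYP-D3(BJ)/def2-SVP and stay the same at both levels. For this step the calculation gives a reaction energy of -22.6 kcal/mol at B3LYP/def2-SVP and of -31.8 kcal/mol at B3LYP-D3(BJ)/def2-SVP; that is a shift of -9.2 kcal/mol. For this class (482 counted steps), the shift has its median at -7.4 kcal/mol; -9.0 kcal/mol to -6.1 kcal/mol holds eight of ten; this step, one of those counted, lies under that span. On a further step of the class, the class's rule gives that step's reaction energy at B3LYP-D3(BJ)/def2-SVP as the one at B3LYP/def2-SVP less 7.4 kcal/mol, usually to within 1.6 kcal/mol, that span's farthest reach from its median; the margin tells how well the one level can stand in for the other in this class, not how accurate either is. On this step: -22.6 kcal/mol less 7.4 kcal/mol gives -30.0 kcal/mol, against -31.8 kcal/mol at B3LYP-D3(BJ)/def2-SVP; the two values lie 1.8 kcal/mol apart, outside the margin.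

How often such an estimate holds was counted on some computed cases of the class; for further cases it may hold less often.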